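Read the groups on the reacting atoms straight off the drawing: `C/[N:2]=[N+:3](\[CH2-:8])[CH2:6]C>>C/[N:2]=[N:3]\[CH2:8][CH2:6]C`. Sorted by what happens to the bonds, this step stands with steps that start from one molecule, from a public data set, recomputed at one level, in which likewise a carbon-carbon bond forms and a carbon-nitrogen bond breaks. The sorting looks at the changing bonds and at which of them share an atom, at nothing beyond in the molecule; the members hold up to 10 non-hydrogen atoms.

The starting molecule is neutral overall, with two formal charges inside it. N3 carries the plus charge and three neighbours: a double bond to N2, a single bond to C8 and a single bond to C6. C8 is a methylene end, with two hydrogens and the minus charge. C6 is the methylene of an ethyl group, with two hydrogens and a methyl group besides its bond to N3. N2 carries a methyl group and no charge. C6 and C8 are both bonded to N3 and have no bond to each other. In this step C6-N3 breaks and C8-C6 forms, and the ethyl group ends up on C8 in place of N3. At the saddle point C6, C8 and N3 form a three-membered ring, with N2 outside it. What is new in the product is the C8-C6 bond: C8 now bears two hydrogens, C6 and N3, and no charge; N3 bears just C8 and N2, and no charge. The product is a neutral azo compound with a propyl group on N3 and a methyl group on N2.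

In this class one molecule passes through the saddle point; its barriers here are measured from the minimum at the reactant end of the path, at B3LYP-D3(BJ)/def2-SVP, on that level's own geometries and harmonic frequencies, the gas ideal at 1 atm, 298.15 K. To reach a free energy of activation the electronic barrier is corrected for zero-point energy, for thermal enthalpy and, through minus the temperature times its change, for entropy. This step's barrier: 62.4 kcal/mol in electronic energy, 59.2 kcal/mol in free energy; the correction is -3.2 kcal/mol. By itself the entropy term is -0.6 kcal/mol: on one molecule's way to the saddle point, translation and nearly all rotation stay as they were. Four in five of 135 counted steps of the class show a correction from -3.1 kcal/mol to -0.2 kcal/mol, median -1.6 kcal/mol; this step's correction lies under that range. The rule to carry over: electronic barrier less 1.6 kcal/mol gives the barrier in free energy, within 1.5 kcal/mol for at least four in five counted steps. Checked on this step itself: 60.8 kcal/mol from the rule, 59.2 kcal/mol from the calculation, a distance of 1.6 kcal/mol, outside the margin.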